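On seeing `[CH2:9]=[CH:4]/[CH:8]=[CH:3]\[CH2:2]c1cccc(F)c1` beside `[CH3:9]/[CH:4]=[CH:8]\[CH:3]=[CH:2]/c1cccc(F)c1`, the forecaster thought of a hydrogen that is passed from one end of a five-carbon chain to the other. The drawn structures say this much to anyone. H2 sits on C2, the saturated carbon that also carries the fluorophenyl ring. At the other end of the chain stands C9, a terminal methylene carbon. H2-C2 breaks and H2-C9 forms. Between the two ends the double bonds move over: C2-C3 rises to a double bond, C3-C8 drops to a single bond, C8-C4 rises to a double bond, C4-C9 drops to a single bond. The labelled reaction is `Fc1cccc([CH2:2]/[CH:3]=[CH:8]\[CH:4]=[CH2:9])c1>>Fc1cccc(/[CH:2]=[CH:3]\[CH:8]=[CH:4]/[CH3:9])c1`.

How high would the barrier be? The forecaster reasoned that the bond to be broken is benzylic and should therefore be weakened from the start. It thought that the character developing on C2 could spread into the ring. The fluorine, standing meta to the chain, was expected to matter little either way. The forecaster argued that handing a hydrogen between two carbons is costly in itself, and it expected the aryl group to bring the cost below that of the unsubstituted chain.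

Where on the path would the saddle point lie? The forecaster reasoned that the product gains a double bond next to the ring and should therefore be clearly the more stable side. From a downhill step with a weakened breaking bond it expected a transition state that looks like the reactant. The forecaster concluded that it would be early.

What would the two bonds to H2 look like there? Both were expected to be stretched. The forecaster pictured an imbalance, in which the breaking bond would be the shorter of the two and the forming bond the longer.

Now the geometry of the calculation, beginning with the forming bond. The optimised saddle point has H2-C9 at 1.44 Å at the transition state, against H2-C9 at 1.10 Å at the product end of the path. For this distance, the blind forecast of 1.48 Å for H2-C9 at the transition state came out 0.04 Å too long, which counts as a hit.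

The breaking bond comes next. It starts with H2-C2 at 1.10 Å at the reactant end of the path, and the saddle point shows H2-C2 at 1.45 Å at the transition state. The forecast of 1.38 Å for H2-C2 came out 0.07 Å too short, which counts as a hit.

How far has each bond come in terms of bonding? A word on the measures: bond orders are Wiberg bond orders in the IAO basis and charges are IAO charges, at B3LYP-D3(BJ)/def2-SVP. The migrating hydrogen is tied to its two carbons by an H2-C9 bond order of 0.46 at the transition state and an H2-C2 bond order of 0.44. Along the chain the calculation finds a C2-C3 bond order of 1.30, a C3-C8 bond order of 1.51 and a C8-C4 bond order of 1.40; the terminal link has a C4-C9 bond order of 1.42. Counted as progress, H2-C9 has covered 48% of the way to its product bond order, and H2-C2 has covered 52% of the way to its product bond order. As to where the saddle point lies, the blind forecast that the transition state would be early does not hold: the saddle point is central.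

What does the hydrogen carry on its way? The charges give a charge of 0.15 e on H2 at the reactant end of the path and a charge of 0.14 e on H2 at the transition state.

The energies remain. Their convention is this: barriers are counted from the reactant at its lowest located minimum; unless something else is named they are given in electronic energy with zero-point energy, in the gas phase, at ωB97M-V/def2-TZVP//B3LYP-D3(BJ)/def2-SVP. The two sides of the reaction are separated by a reaction energy of -2.3 kcal/mol in electronic energy with zero-point energy between the separate, relaxed molecules of the two sides at ωB97M-V/def2-TZVP//B3LYP-D3(BJ)/def2-SVP in the gas phase. The climb to the saddle point is a barrier in electronic energy with zero-point energy above the reactant at its lowest located minimum at ωB97M-V/def2-TZVP//B3LYP-D3(BJ)/def2-SVP in the gas phase that comes to 34.8 kcal/mol. On that height, the blind forecast of 31.0 kcal/mol for the barrier in electronic energy with zero-point energy above the reactant at its lowest located minimum at ωB97M-V/def2-TZVP//B3LYP-D3(BJ)/def2-SVP in the gas phase came out 3.8 kcal/mol too low.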